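`[H]/N=[CH:8]\[C@@H:9](C)[CH2:2][O:4]O`

The ring of atoms in which the bonds change holds four atoms at the saddle point, C8, C9, C2 and O4, and the step is drawn as `[H]/N=[CH:8]\[C@@H:9](C)[CH2:2][O:4]O>>C[CH:9]=[CH2:2].[H]/N=[CH:8]\[O:4]O`. In this step a carbon-oxygen bond forms, a carbon-carbon bond breaks, a carbon-oxygen bond breaks and a carbon-carbon single bond becomes a double bond; the steps of its class, steps that start from one molecule, taken from two public data sets and computed anew, all share this pattern of bonds between the same elements. For the class it counts which bonds change and which of them share an atom, nothing else in the molecule; no member has more than 10 non-hydrogen atoms.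

The reactant `[H]/N=[CH:8]\[C@@H:9](C)[CH2:2][O:4]O` is one open-chain molecule with an imine group at one end and a hydroperoxide group at the other, joined through C9 and C2. C8 is the imine carbon: it carries one hydrogen, a double bond to a nitrogen that bears a hydrogen of its own, and a single bond to C9. C9 is a stereocentre, with one hydrogen, a methyl group, C8 and C2 around it. C2 is a methylene carbon, bonded to C9 and to O4. O4 is the inner oxygen of the hydroperoxide group, bonded to C2 and to the outer oxygen, which carries the hydroxyl hydrogen.

In this one step C8-O4 forms, C9-C8 breaks, C2-O4 breaks and C9-C2 rises to a double bond. Two molecules result. One is propene, `[CH2:2]=[CH:9]C`, whose new double bond joins C9, now bearing only its hydrogen and methyl group, to C2, now a terminal methylene. The other is `[H]/N=[CH:8]\[O:4]O`, in which C8 bears O4 where it bore C9.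

In this class one molecule passes through the saddle point; its barriers here are measured from the minimum at the reactant end of the path, at B3LYP-D3(BJ)/def2-SVP, on that level's own geometries and harmonic frequencies, the gas ideal at 1 atm, 298.15 K. Three terms lead from the electronic barrier to the free energy of activation: zero-point energy, thermal enthalpy, and minus the temperature times the entropy, each as a change. -3.4 kcal/mol: that is the correction of this step, whose barrier is 71.7 kcal/mol in electronic energy and 68.3 kcal/mol in free energy. -0.2 kcal/mol is the entropy term by itself: translation and nearly all rotation of the single molecule carry through to the saddle point unchanged. 325 steps counted for the class: a median correction of -2.8 kcal/mol, four in five between -4.6 kcal/mol and -1.5 kcal/mol; this step's correction lies inside that range. An estimate for a further step of the class: its electronic barrier with 2.8 kcal/mol taken off, give or take 1.8 kcal/mol; at least four counted steps in five bear that out. 71.7 kcal/mol less 2.8 kcal/mol leaves 68.9 kcal/mol; computed: 68.3 kcal/mol; the gap, 0.6 kcal/mol, lies inside the margin.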